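In `C[C:8](C)=[C:7]=O`, C8 carries two methyl groups and is double-bonded to C7, which in turn is double-bonded to the oxygen. In `Cl[C:9]#[CH:6]`, C9 carries the chlorine, C6 carries a hydrogen, and a triple bond joins the two. The step is drawn as `C[C:8](C)=[C:7]=O.Cl[C:9]#[CH:6]>>C[C:8]1(C)[C:7](=O)[CH:6]=[C:9]1Cl`. The step drawn here, read from left to right, is a [2+2] cycloaddition of a ketene with an alkyne to a cyclobutenone. As drawn, C8-C9 forms and C7-C6 forms. C8-C7 drops to a single bond, and C6-C9 is drawn as a double bond in the product. The product `CC1(C)C(=O)C=C1Cl` holds a four-membered ring.

From these structures, the forecaster reasoned that an alkyne would be a poorer partner than an alkene, since its pi system would be stiffer. It expected a barrier above that of an electron-rich alkene. The forecaster reasoned that trading two pi bonds for two sigma bonds would release a great deal of energy. It expected the four-membered ring and the lost conjugation of the ketene to give back part of that gain, and it still thought the step should end well below its start.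

The height of the climb can only be stated once its terms are fixed. For all that comes next, the level is ωB97M-V/def2-TZVP//B3LYP-D3(BJ)/def2-SVP in the gas phase and the energies are given in electronic energy, unless something else is named; a barrier is counted from the separated molecules. The saddle point of the step carries a barrier of 29.7 kcal/mol in electronic energy above the separated molecules at ωB97M-V/def2-TZVP//B3LYP-D3(BJ)/def2-SVP in the gas phase. On this height: the blind forecast of 27.0 kcal/mol for the barrier in electronic energy above the separated molecules at ωB97M-V/def2-TZVP//B3LYP-D3(BJ)/def2-SVP in the gas phase came out 2.7 kcal/mol too low.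

One saddle point can be quoted as several correct numbers, and the first thing to vary here is the method that evaluates the energy on fixed geometries. Side by side, the barrier in electronic energy above the separated molecules in the gas phase, always with the saddle point and the minima on both sides as optimised at B3LYP-D3(BJ)/def2-SVP, comes to 21.0 kcal/mol at B3LYP-D3(BJ)/def2-SVP, 26.6 kcal/mol at M06-2X/6-31G(d), 29.4 kcal/mol at M06-2X/def2-TZVP, 20.2 kcal/mol at PBE0-D3(BJ)/def2-TZVP and 29.7 kcal/mol at ωB97M-V/def2-TZVP. Three of these can be set against the level that supplied the geometries. Going from B3LYP-D3(BJ)/def2-SVP to M06-2X/6-31G(d)//B3LYP-D3(BJ)/def2-SVP, in electronic energy in the gas phase, raises the barrier, counted from the separated molecules, by 5.6 kcal/mol. Likewise, going from B3LYP-D3(BJ)/def2-SVP to M06-2X/def2-TZVP//B3LYP-D3(BJ)/def2-SVP, in electronic energy in the gas phase, raises the barrier, counted from the separated molecules, by 8.4 kcal/mol. For the third comparison, going from B3LYP-D3(BJ)/def2-SVP to PBE0-D3(BJ)/def2-TZVP//B3LYP-D3(BJ)/def2-SVP, in electronic energy in the gas phase, moves the barrier, counted from the separated molecules, by 0.9 kcal/mol, which counts as about the same.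

Four continuum treatments of a surrounding solvent remain to be considered. Going from the gas phase to a conductor-like polarizable continuum model of acetonitrile at B3LYP-D3(BJ)/def2-SVP, in electronic energy, lowers the barrier, counted from the separated molecules, by 2.0 kcal/mol, and going from the gas phase to the SMD (solvation model based on density) continuum model of acetonitrile at B3LYP-D3(BJ)/def2-SVP, in electronic energy, lowers the barrier, counted from the separated molecules, by 2.6 kcal/mol. Going from the gas phase to a conductor-like polarizable continuum model of toluene at B3LYP-D3(BJ)/def2-SVP, in electronic energy, moves the barrier, counted from the separated molecules, by 1.0 kcal/mol, which counts as about the same, while going from the gas phase to the SMD (solvation model based on density) continuum model of toluene at B3LYP-D3(BJ)/def2-SVP, in electronic energy, lowers the barrier, counted from the separated molecules, by 1.8 kcal/mol.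

Where the step leads is a separate question from how high its saddle point lies. The geometry optimisation itself yields a -50.5 kcal/mol reaction energy in electronic energy between the minima at the two ends of the path at B3LYP-D3(BJ)/def2-SVP in the gas phase. The reference treatment yields a -50.4 kcal/mol reaction energy in electronic energy between the minima at the two ends of the path at ωB97M-V/def2-TZVP//B3LYP-D3(BJ)/def2-SVP in the gas phase. The calculation also gives a -53.2 kcal/mol reaction energy in electronic energy between the separate, relaxed molecules of the two sides at ωB97M-V/def2-TZVP//B3LYP-D3(BJ)/def2-SVP in the gas phase. The blind forecast of -42.0 kcal/mol for the reaction energy in electronic energy between the separate, relaxed molecules of the two sides at ωB97M-V/def2-TZVP//B3LYP-D3(BJ)/def2-SVP in the gas phase came out 11.2 kcal/mol too high.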